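The forecaster could see the drawn structures, the list of bonds that change, the level of theory and the medium. No energy, no length and no bond order from the calculation was in view.

The structures themselves are quickly read. The reactant is `CC(C(N)O)[NH:5][C:2](=O)[CH3:3]`, a secondary amide in which N5 carries H5 and is bonded to the carbonyl carbon C2, and C2 carries the methyl carbon C3. The products are `CC(C(N)O)[N:5]=[C:2]=O` and `[CH4:3]`. Between the two pictures C3-H5 forms, N5-H5 breaks and C3-C2 breaks. In the drawn structures N5-C2 rises to a double bond. The four reacting atoms N5, H5, C3 and C2 make up a ring of four at the saddle point.

From this the forecaster reasoned toward a barrier. It reasoned that a hydrogen handed over within so small a ring would have poor overlap. The forecaster argued that giving up a carbon-carbon bond and a nitrogen-hydrogen bond in one step should be costly. The forecaster thought the methyl carbon a poor acceptor for the hydrogen, which in the forecaster's view would keep the barrier up. The side chain on nitrogen was thought to count for little in this. For the look of the transition state, the forecaster judged that the products would lie above the reactant in energy. The forecaster concluded that the saddle point should therefore look like the products. One would then expect the carbon-carbon bond to be stretched a good deal and the new carbon-hydrogen bond to be some distance short of its final length.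

Now to the calculation, geometry before energy. The saddle point shows lengths of 1.38 Å for C3-H5 and 1.33 Å for N5-H5 and 1.98 Å for C3-C2 at the transition state. For what follows on bond orders, charges are IAO charges and bond orders are Wiberg bond orders in the IAO basis, at B3LYP-D3(BJ)/def2-SVP on the data set's geometries. On how much of each bond is present, the calculation gives a C3-H5 bond order of 0.35 at the transition state, an N5-H5 bond order of 0.38 and a C3-C2 bond order of 0.42. The bond between nitrogen and the carbonyl carbon comes out with an N5-C2 bond order of 1.50. On the two breaking bonds: N5-H5 and C3-C2 are about equally far along at the transition state. Over the whole set of changes, the three forming and breaking bonds have made 50% of their change in bond order on average at the transition state. The calculation also gives a synchronicity of 0.86 at the transition state. The charges in the ring come out as -0.62 e on C3 at the transition state and 0.30 e on H5.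

The energies need their convention stated: energies are given in electronic energy at B3LYP-D3/TZVP in the gas phase, unless something else is named, and a barrier is counted from the reactant as the data set optimised it on its own. Bond orders and charges are ours, at B3LYP-D3(BJ)/def2-SVP on the geometries of the RGD1 data set; the energies are that set's own, at B3LYP-D3/TZVP; the set assigned the saddle point to this reaction with a trained classifier, and it reports no path followed from it at a DFT level. For the loss of methane the calculation gives a barrier of 86.9 kcal/mol in electronic energy at B3LYP-D3/TZVP in the gas phase (above the reactant as the data set optimised it on its own). The balance between the two sides is a reaction energy in electronic energy at B3LYP-D3/TZVP in the gas phase (between the molecules of the two sides, each as the data set optimised it on its own) that comes to 14.1 kcal/mol. For the way back, methane adding to the isocyanate, the calculation gives a 72.8 kcal/mol reverse barrier in electronic energy at B3LYP-D3/TZVP in the gas phase (above the separate products, each as the data set optimised it on its own).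

That leaves the verdicts, item by item. On the height of the barrier: the blind forecast of 79.0 kcal/mol for the barrier in electronic energy at B3LYP-D3/TZVP in the gas phase (above the reactant as the data set optimised it on its own) came out 7.9 kcal/mol too low. On the new bond to hydrogen: the blind forecast of 1.45 Å for C3-H5 at the transition state came out 0.07 Å too long, which counts as a hit. On the breaking bond to the methyl carbon: the forecast of 2.15 Å for C3-C2 came out 0.17 Å too long. On the position of the saddle point: the blind forecast that the transition state would be late does not hold: this is a central transition state.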